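The bonds to be made and broken carry the labels of the drawn step `[H]/N=[CH:1]\[C:5](=C)/[N:8]=[C:9](\C)CN>>[H]/N=[CH:1]\[N+:8]([C-:5]=C)=[C:9](\C)CN`: C1-N8 is made and C5-C1 is broken. The class of this step gathers steps that start from one molecule, drawn from two public data sets and recomputed alike, in each of which, as here, a carbon-nitrogen bond forms and a carbon-carbon bond breaks. The sorting looks at the changing bonds and at which of them share an atom, at nothing beyond in the molecule; the members hold up to 10 non-hydrogen atoms. The reactant is an open chain with no ring, and it holds two imine units and a terminal methylene. C1 is an imine carbon that bears one hydrogen, a double bond to a nitrogen carrying hydrogen, and a single bond to C5. C5 has three neighbours: C1, N8 and, through a double bond, the terminal methylene. N8 is the nitrogen of the other imine unit, with a single bond to C5 and a double bond to C9. C9 carries a methyl group and an aminomethyl group. No atom of the reactant bears a formal charge. In the product, the new C1-N8 bond places the unit around C1 on N8, the atom adjacent to its former site. N8 now bears three carbon neighbours, C1, C5 and C9, and a formal positive charge. C5 now bears a formal negative charge, and its two neighbours are N8 and the methylene. Both barriers are electronic energies in the gas phase, counted from the minimum at the reactant end of the path, on geometries from B3LYP-D3(BJ)/def2-SVP. This step's barrier reads 75.2 kcal/mol at B3LYP-D3(BJ)/def2-SVP and 80.2 kcal/mol at ωB97M-V/def2-TZVP, a move by +5.0 kcal/mol. In its class, 297 steps computed alike, the same change comes to -1.9 kcal/mol in the median and to between -5.2 kcal/mol and +5.7 kcal/mol in eight of ten: this step lies inside that span. The class's median move, -1.9 kcal/mol, is smaller than the allowance, so it is the allowance that counts; for a next step computed alike expect the barrier at ωB97M-V/def2-TZVP within 7.6 kcal/mol of its barrier at B3LYP-D3(BJ)/def2-SVP plus the class's median: it held in eight of ten or more of these steps. Left as it stands, this step's 75.2 kcal/mol at B3LYP-D3(BJ)/def2-SVP lies 5.0 kcal/mol from its barrier at ωB97M-V/def2-TZVP; with the median added the sum reads 73.3 kcal/mol and misses by 6.9 kcal/mol: within the allowance; for this one step adding the median widens the miss. This step is one of the 297 steps counted.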